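`C/[N:2]=[C:3](\C(F)(F)F)[O:6][c:4]1ccc(C2CC2)cc1`

The reacting centre of this molecule is C3. It carries a trifluoromethyl group, a double bond to N2 and a single bond to O6. N2 bears a methyl group. O6 links C3 to C4, a carbon of a benzene ring that has a cyclopropyl group at the position para to C4. The reaction as drawn is `C/[N:2]=[C:3](\C(F)(F)F)[O:6][c:4]1ccc(C2CC2)cc1>>C[N:2]([C:3](C(F)(F)F)=[O:6])[c:4]1ccc(C2CC2)cc1`. As drawn, from left to right, this step is a Chapman rearrangement. In the drawing, C4-N2 forms and C4-O6 breaks, which moves the aryl ring from O6 to N2. O6-C3 rises to a double bond and C3-N2 drops to a single bond. On the right-hand side, N2 carries the methyl group, the aryl ring and C3, and O6 is a carbonyl oxygen on C3.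

The forecaster pictured a nucleophilic aromatic substitution within one molecule, with the lone pair of N2 attacking C4 and O6 leaving. It reasoned that N2 would approach C4 first and that C4-O6 would lengthen behind it. The forecaster expected both changes to pass through a single saddle with no intermediate. The forecaster judged that the transition state would lie near the middle, with the tight arrangement of N2, C3, O6 and C4 weighed against a strong driving force. That same tight arrangement was expected to weigh on the barrier. The forecaster reasoned that the trifluoromethyl group would ease the release of O6 and that the cyclopropyl group would slightly resist the attack at C4.

What follows is electronic energy at B3LYP-D3(BJ)/def2-SVP in the gas phase wherever nothing else is named, with each barrier counted from the minimum at the reactant end of the path. The bond orders are of Wiberg's kind, in the IAO basis and the charges are IAO charges. The atom to watch is C4, which carries the forming and the breaking bond: at 24% of the stretch of the path in which the bonds change the electronic energy at B3LYP-D3(BJ)/def2-SVP in the gas phase is 34.9 kcal/mol above the minimum at the reactant end of the path, with C4-N2 at 2.10 Å (bond order 0.18), C4-O6 at 1.61 Å (0.77).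

Where does the transition state lie? The transition state lies at 47% of the stretch of the path in which the bonds change. The calculation gives a barrier of 44.4 kcal/mol in electronic energy above the minimum at the reactant end of the path at B3LYP-D3(BJ)/def2-SVP in the gas phase. Next to it stands a barrier of 46.3 kcal/mol in electronic energy above the minimum at the reactant end of the path at ωB97M-V/def2-TZVP//B3LYP-D3(BJ)/def2-SVP in the gas phase. The blind forecast of 37.0 kcal/mol for the barrier in electronic energy above the minimum at the reactant end of the path at B3LYP-D3(BJ)/def2-SVP in the gas phase was 7.4 kcal/mol too low. As for where the saddle point stands, the blind forecast that the transition state would be central holds: judged by how far the bond changes have come, the transition state is central.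

How do C4-N2 and C4-O6 stand against each other at the transition state? C4-O6 and C4-N2 are about equally far along at the transition state. Across the whole stretch, C4-N2 reaches half of its change at 50% of the stretch of the path in which the bonds change, and C4-O6 reaches half of its change at 48% of that stretch. Turning to the sequence, the blind forecast that C4-N2 would change before C4-O6 along the path stays open: the calculation does not settle it.

The same two bonds at C4 appear again on the other side of the saddle point: at 95% of the stretch of the path in which the bonds change the electronic energy at B3LYP-D3(BJ)/def2-SVP in the gas phase is 10.4 kcal/mol above the minimum at the reactant end of the path, with C4-N2 at 1.57 Å (bond order 0.90), C4-O6 at 2.21 Å (0.05). At 95% of that stretch the path is not yet at its end: the energy there lies 29.9 kcal/mol above the minimum at the product end of the path. The calculation puts the whole step at a reaction energy of -19.5 kcal/mol in electronic energy between the minima at the two ends of the path at B3LYP-D3(BJ)/def2-SVP in the gas phase. The blind forecast that the path would run in one stage holds: the path has a single stage.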